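Note to self: one saddle point, several honest numbers. The ring of `CCO[c:5]1nc[cH:6][n:9][n:1]1` has six atoms, three of them nitrogen. C5 carries the ethoxy group and stands between N1 and the unlabelled ring nitrogen. C6 carries a hydrogen and has N9 as a neighbour, and N1 and N9 are bonded to each other. In the partner, `c1cc(C[C:8]#[CH:3])co1`, C3 is the alkyne carbon with the hydrogen, while C8 carries the methylene group that links it to the furan ring. The whole step as drawn is `CCO[c:5]1nc[cH:6][n:9][n:1]1.c1cc(C[C:8]#[CH:3])co1>>CCO[c:5]1nc[cH:6][cH:3][c:8]1Cc1ccoc1.[N:9]#[N:1]`. Reading across the arrow, C5-C8 and C6-C3 form, so the ethoxy-bearing carbon ends up bonded to the carbon with the methylene group. C5-N1 and N9-C6 break, and N1 and N9 leave as `N#N`. What remains is the six-membered ring of `CCOc1ncccc1Cc1ccoc1`, with one nitrogen left in it.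

As drawn, from left to right, this step is a Diels-Alder reaction of a triazine or pyridazine with an alkyne in which dinitrogen leaves in the same kinetic step. From the saddle point the path followed at this level leads down to the aromatic ring and dinitrogen and passes the bicyclic adduct's geometry without stopping at a minimum.

What I want pinned down: how high is the climb to this saddle point, in what kind of energy is that height told, and from which zero is it counted? One convention for everything below: here the level is ωB97M-V/def2-TZVP//B3LYP-D3(BJ)/def2-SVP in the gas phase, energies are told in electronic energy and a barrier is measured from the separated molecules, save where something else is named. On that footing the step has a barrier that comes to 24.3 kcal/mol above the separated molecules, in electronic energy at ωB97M-V/def2-TZVP//B3LYP-D3(BJ)/def2-SVP in the gas phase.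

The same saddle point can be quoted in other ways, so I walk up the kinds of energy in order, starting from that bare value. On the first rung the vibrational ground state goes in, giving a barrier that comes to 25.1 kcal/mol above the separated molecules, in electronic energy with zero-point energy at ωB97M-V/def2-TZVP//B3LYP-D3(BJ)/def2-SVP in the gas phase. The enthalpy of activation is the heat content of the saddle point minus that of the starting point, with the thermal motion of the molecules counted in. The next rung has a barrier that comes to 24.5 kcal/mol above the separated molecules, in enthalpy at ωB97M-V/def2-TZVP//B3LYP-D3(BJ)/def2-SVP in the gas phase. Then comes a barrier that comes to 39.0 kcal/mol above the separated molecules, in free energy (harmonic, 1 atm) at ωB97M-V/def2-TZVP//B3LYP-D3(BJ)/def2-SVP in the gas phase. And if the low modes are handled apart? That rung has a barrier that comes to 39.7 kcal/mol above the separated molecules, in free energy (low modes after Grimme, 1 atm) at ωB97M-V/def2-TZVP//B3LYP-D3(BJ)/def2-SVP in the gas phase. The standard state is the remaining switch. With the harmonic treatment it gives a barrier that comes to 37.1 kcal/mol above the separated molecules, in free energy (harmonic, 1 M) at ωB97M-V/def2-TZVP//B3LYP-D3(BJ)/def2-SVP in the gas phase. With the low modes handled apart it gives a barrier that comes to 37.8 kcal/mol above the separated molecules, in free energy (low modes after Grimme, 1 M) at ωB97M-V/def2-TZVP//B3LYP-D3(BJ)/def2-SVP in the gas phase.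

Now the zero itself. The reactant end of the path is the complex of the two partners, a starting point distinct from the separated pair. From that end the step has a barrier that comes to 30.8 kcal/mol above the complex of the two partners, in electronic energy at ωB97M-V/def2-TZVP//B3LYP-D3(BJ)/def2-SVP in the gas phase. How far apart do the two zeros lie? Counted from the complex of the two partners the barrier in electronic energy at B3LYP-D3(BJ)/def2-SVP in the gas phase is 8.6 kcal/mol higher than counted from the separated molecules. Keep basis-set superposition in mind: with a double-zeta basis, partners that sit close use each other's basis functions, so the complex and the saddle point both come out a few kcal/mol too low relative to the separated molecules.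

Where does the step lead? The step has a reaction energy of -96.2 kcal/mol between the minima at the two ends of the path, in electronic energy at ωB97M-V/def2-TZVP//B3LYP-D3(BJ)/def2-SVP in the gas phase. The path shows a reaction energy of -93.6 kcal/mol between the minima at the two ends of the path, in electronic energy at B3LYP-D3(BJ)/def2-SVP in the gas phase.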